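Which end of `[CH2-][N+]#CCC` bonds to which carbon of `CC(C)=CC(=O)C(F)(F)F`?

Let's start with what the drawings tell us, before any calculation. Here are the two molecules again with their reacting atoms labelled: `CC[C:6]#[N+:3][CH2-:5]` and `C[C:9](C)=[CH:7]C(=O)C(F)(F)F`. In the first, C5 is a bare methylene carbon drawn with a minus sign. It sits on N3, which is drawn with a plus sign, and N3 is triple-bonded to C6. C6 carries the ethyl group. In the second molecule, C7 and C9 share the double bond. C9 carries two methyl groups, while C7 carries one hydrogen and the trifluoroacetyl group.

Each end of the first molecule has to find a carbon of the second, and that leaves two ways of pairing them. The path named trifluoroacetyl-bearing carbon at substituted carbon forms C6-C7 and C5-C9: `CC[C:6]#[N+:3][CH2-:5].C[C:9](C)=[CH:7]C(=O)C(F)(F)F>>CC[C:6]1=[N:3][CH2:5][C:9](C)(C)[C@@H:7]1C(=O)C(F)(F)F`. The path named trifluoroacetyl-bearing carbon at unsubstituted carbon forms C6-C9 and C5-C7: `CC[C:6]#[N+:3][CH2-:5].C[C:9](C)=[CH:7]C(=O)C(F)(F)F>>CC[C:6]1=[N:3][CH2:5][C@H:7](C(=O)C(F)(F)F)[C:9]1(C)C`. On both paths, C7-C9 drops to a single bond and N3-C6 drops to a double bond. Either way, the product holds a ring of five atoms.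

Now, what might one guess from the structures alone? The forecaster reasoned that C5 would be the nucleophilic end of this nitrile ylide and that C6 would be the electrophilic end, but it was probably mistaken, as the nucleophilic end of such an ylide is usually the nitrile carbon, here C6. It expected the trifluoroacetyl group to polarise the alkene and to concentrate the empty frontier orbital on C9. The forecaster judged that the supposedly nucleophilic C5 should attack C9 and that the supposedly electrophilic C6 should close onto C7. It thought that the small C5 end would also be the gentlest partner for the dimethyl-bearing C9. The other pairing was expected to reverse those polar roles and to bring the ethyl-bearing C6 and the dimethyl-bearing C9 into one forming bond. The forecaster expected that the path forming C5-C9 and C6-C7 would have the lower barrier, and it guessed a figure for the gap.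

Now we can turn to the energies. Read every energy as electronic energy at ωB97M-V/def2-TZVP on geometries from B3LYP-D3(BJ)/def2-SVP in the gas phase unless the sentence names something else, and every barrier as measured from the separated molecules. The blind forecast that the trifluoroacetyl-bearing carbon at substituted carbon path would have the lower barrier does not hold: the barrier in electronic energy above the separated molecules at ωB97M-V/def2-TZVP//B3LYP-D3(BJ)/def2-SVP in the gas phase on the trifluoroacetyl-bearing carbon at unsubstituted carbon path, -2.6 kcal/mol, is lower than that on the trifluoroacetyl-bearing carbon at substituted carbon path, -0.5 kcal/mol. The blind forecast of 4.0 kcal/mol for the gap by which the trifluoroacetyl-bearing carbon at substituted carbon path would lie below the other, both barriers taken in electronic energy above the separated molecules at ωB97M-V/def2-TZVP//B3LYP-D3(BJ)/def2-SVP in the gas phase, came out 6.1 kcal/mol too large. Stated directly, the barrier in electronic energy above the separated molecules at ωB97M-V/def2-TZVP//B3LYP-D3(BJ)/def2-SVP in the gas phase of the trifluoroacetyl-bearing carbon at unsubstituted carbon path lies 2.1 kcal/mol below that of the trifluoroacetyl-bearing carbon at substituted carbon path. In the calculation, the trifluoroacetyl-bearing carbon at unsubstituted carbon path is favoured over the trifluoroacetyl-bearing carbon at substituted carbon path, of the paths computed.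

So what do the two transition states look like inside? Each has the s-cis shape, with the oxygen of the carbonyl group on C7 on the same side of its bond to C7 as the double bond. Before we read any bond or atom, one convention is needed: the charges are IAO charges and the bond orders are of Wiberg's kind, in the IAO basis, at B3LYP-D3(BJ)/def2-SVP. As for position along the path, the transition state is early in both paths. The two paths are about the same in the mean share of their change in bond order that the two forming bonds have made, the charge on C5 and the synchronicity, all at the transition state.

Now let's spend our attention on what differs. One thing to look at is the pair of forming bonds, taken path by path: at the transition state of the trifluoroacetyl-bearing carbon at substituted carbon path, C5-C9 is further along than C6-C7, and at the transition state of the trifluoroacetyl-bearing carbon at unsubstituted carbon path, C5-C7 is less advanced than C6-C9. Another is the distribution of charge over the reacting carbons. Take the carbon that carries the ethyl group: the charge on C6 at the transition state of the trifluoroacetyl-bearing carbon at substituted carbon path, 0.11 e, is more positive than that at the transition state of the trifluoroacetyl-bearing carbon at unsubstituted carbon path, 0.07 e. The two alkene carbons of the path with the trifluoroacetyl-bearing carbon at the substituted carbon carry -0.25 e on C7 at the transition state of the trifluoroacetyl-bearing carbon at substituted carbon path and 0.07 e on C9. Those of the other path carry -0.27 e on C7 at the transition state of the trifluoroacetyl-bearing carbon at unsubstituted carbon path and 0.10 e on C9.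

Two further numbers are worth having beside these. Turning to the products, the reaction energy in electronic energy between the separate, relaxed molecules of the two sides at ωB97M-V/def2-TZVP//B3LYP-D3(BJ)/def2-SVP in the gas phase on the trifluoroacetyl-bearing carbon at substituted carbon path, -72.8 kcal/mol, and that on the trifluoroacetyl-bearing carbon at unsubstituted carbon path, -73.2 kcal/mol, are about the same. Finally, on the geometries' own level, the barrier in electronic energy above the separated molecules at B3LYP-D3(BJ)/def2-SVP in the gas phase on the trifluoroacetyl-bearing carbon at substituted carbon path, -5.2 kcal/mol, is higher than that on the trifluoroacetyl-bearing carbon at unsubstituted carbon path, -6.5 kcal/mol.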